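In `C/C(C1OCCO1)=[C:3]1/[CH2:7][C:2](=O)[O:5]1>>CC(C1OCCO1)=[C:3]=[O:5].O=[C:2]=[CH2:7]`, the groups on the reacting atoms can be read directly: C2 is a carbonyl carbon, C7 a methylene carbon, and C3 carries an exocyclic double bond to a carbon bearing a methyl group and a dioxolane ring. As drawn, from left to right, this step is a [2+2] cycloreversion of a 4-alkylidene beta-lactone to two ketenes. The reactant `C/C(=[C:3]1/[CH2:7][C:2](=O)[O:5]1)C1OCCO1` contains a four-membered ring of C3, C7, C2 and O5. O5 bears no group beyond its two ring bonds. Two bonds break, C7-C3 and C2-O5, and they lie on opposite edges of that ring. C7-C2 rises to a double bond in the ketene `[CH2:7]=[C:2]=O`, whose methylene end is C7 and whose central carbon is C2. O5-C3 rises to a double bond in the ketene `CC(=[C:3]=[O:5])C1OCCO1`, with C3 as its central carbon, O5 as its oxygen, and the methyl group and the dioxolane ring on the carbon at its other end. Barriers are heights above the reactant at its lowest located minimum; nothing was optimised in a solvent model: the gas-phase geometries are kept, and the energy in such a model is computed on them as they are; the level is B3LYP-D3(BJ)/def2-SVP throughout, and the kind of energy is electronic. This step has a barrier of 47.2 kcal/mol in the gas phase and one of 44.9 kcal/mol in a conductor-like polarizable continuum model of toluene: the change of medium shifts the barrier by -2.3 kcal/mol. Looking at all 55 counted steps of this class, the same change of medium shifts the barrier by -2.5 kcal/mol in the median, and by -3.6 kcal/mol to -1.5 kcal/mol in eight of ten; this step belongs to those counted and lies within that span. With a further step of the class in view, to get the barrier in the conductor-like model of toluene, take 2.5 kcal/mol off the one in the gas phase, the margin being 1.1 kcal/mol, the farthest that the span runs from its median; the margin tells how well the one medium's barrier can stand in for the other's, nothing on the continuum model's accuracy. Carried out on this step, the rule gives 47.2 kcal/mol less 2.5 kcal/mol, that is 44.7 kcal/mol, while the conductor-like model of toluene gives 44.9 kcal/mol; the gap, 0.2 kcal/mol, lies inside the margin; with nothing taken off the gap would be 2.3 kcal/mol.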